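`O=c1o[cH:3][cH:8][cH:9][c:5]1C(F)(F)F.C[C:7]#[CH:4]>>C[C:7]1=[CH:4][C@@:5]2(C(F)(F)F)C(=O)O[C@@H:3]1[CH:8]=[CH:9]2`

`O=c1o[cH:3][cH:8][cH:9][c:5]1C(F)(F)F.[CH:4]#[CH:7]>>O=C1O[C@H:3]2[CH:8]=[CH:9][C@:5]1(C(F)(F)F)[CH:4]=[CH:7]2`

Each of the two reactions drawn here, read from left to right, is a Diels-Alder reaction of a 2-pyrone with an alkyne.

The single change sits on the alkyne: the methyl member carries a methyl group on C7, where the hydrogen member carries a hydrogen. The methyl member starts from propyne and the hydrogen member from acetylene, and C4 bears a hydrogen in each. The other partner is the same in both: a pyrone, a six-membered ring that holds one oxygen and a ring carbonyl, with a trifluoromethyl group on it. Going round from that ring oxygen, one meets C3, C8, C9 and C5, then the carbonyl carbon. C3 and C5 are the two ends of the diene, and the trifluoromethyl group stands on C5.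

Two bonds form in both reactions: C5-C4 and C3-C7. C5-C9 and C8-C3 each drop to a single bond, and C9-C8 rises to a double bond. C4-C7, drawn triple in the alkyne, is drawn double in the products. The methyl group stands directly on a reacting atom, C7. Each product is a bridged bicyclic ester: C3 and C5 are the bridgeheads, linked through C8 and C9, through C7 and C4, and through the ring oxygen and the carbonyl carbon.

One set of geometries, from B3LYP-D3(BJ)/def2-SVP, serves both levels; the kind of energy and the medium stay the same throughout: electronic energy, in the gas phase; two barriers that lie 1.0 kcal/mol or less apart count as too close to call; either member's barrier starts from the separated molecules.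

At B3LYP-D3(BJ)/def2-SVP one finds a barrier of 19.3 kcal/mol for the methyl member and of 17.9 kcal/mol for the hydrogen member; the hydrogen member's is the lower by 1.4 kcal/mol.

The methyl member comes to a barrier of 23.6 kcal/mol at ωB97M-V/def2-TZVP, the hydrogen member to one of 22.2 kcal/mol; the hydrogen member's is the lower by 1.4 kcal/mol.

Set against B3LYP-D3(BJ)/def2-SVP, ωB97M-V/def2-TZVP moves the methyl member's barrier by +4.3 kcal/mol and the hydrogen member's by +4.3 kcal/mol; the gap, the hydrogen member's barrier less the methyl member's, stays at -1.4 kcal/mol: no move, to the tenth.

Over 533 counted pairs, made of 315 reactions of this class, a barrier's move has a median size of 4.6 kcal/mol, a gap's move one of 0.6 kcal/mol, and eight of ten gaps move by no more than 1.4 kcal/mol; 344 of the pairs have a gap that is called at B3LYP-D3(BJ)/def2-SVP: at ωB97M-V/def2-TZVP the order is kept in 251 of these, turned round in 14 and too close to call in 79; this pair is one of those counted.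

If a further pair of this class is in question, carry the gap over from B3LYP-D3(BJ)/def2-SVP to ωB97M-V/def2-TZVP unchanged and allow 1.4 kcal/mol, which covers eight cases of ten; the barriers themselves move at least twice as far: 4.6 kcal/mol in the median against 0.6 kcal/mol; these numbers leave aside how near either level comes to the truth.

With 0.0 kcal/mol, the move of this pair's gap lies within the 1.4 kcal/mol that eight of ten keep; the order of the two holds, with the hydrogen member the lower at B3LYP-D3(BJ)/def2-SVP as at ωB97M-V/def2-TZVP.

How often such an estimate holds was counted on some computed cases of the class; for further cases it may hold less often.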